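`C=C[N:8]=[N+:5]=[N-:6].CC(=O)[C:3](C)=[CH2:1]`

What happens to this azide addition when the acetyl group on C3 is replaced by a hydroxymethyl group?

Let us begin with the drawing: `C=C[N:8]=[N+:5]=[N-:6].CC(=O)[C:3](C)=[CH2:1]>>C=C[N:8]1[N:5]=[N:6][C@@:3](C)(C(C)=O)[CH2:1]1`. In the azide `C=C[N:8]=[N+:5]=[N-:6]`, N8 carries a vinyl group and N6 is the terminal nitrogen, with N5 between them. In the alkene `[CH2:1]=[C:3](C)C(C)=O`, C1 is the methylene end, while C3 carries a methyl group and the acetyl group. The bonds N8-C1 and N6-C3 form. The product holds a ring of five atoms: N8, N5, N6, C3 and C1. The second alkene, `[CH2:1]=[C:3](C)CO`, has a hydroxymethyl group in place of the acetyl group and is otherwise the same. The change sits directly on C3, an atom that gains a bond.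

Here it helps to hear what one would expect from the structures alone. The forecaster reasoned that the acetyl group would pull electron density out of the alkene and lower its empty orbital. It expected a stronger interaction with the filled orbital of the azide, which it mistakenly pictured as concentrated on N6, though that orbital is larger on the substituted nitrogen, N8. The forecaster argued that the largest lobe of that empty orbital would sit on C1, and from its mistaken picture of the azide it thought the attack of N6 on C3 would give back part of the gain. The forecaster judged that the hydroxymethyl group would leave that orbital alone, and it guessed that the hydroxyl might offer the incoming N6 a stabilising contact. The forecaster concluded that the acetyl member would have the lower barrier by a small margin.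

What follows is electronic energy at ωB97M-V/def2-TZVP on geometries from B3LYP-D3(BJ)/def2-SVP in the gas phase, with each barrier counted from the separated molecules, wherever nothing else is named. The blind forecast that the acetyl member would have the lower barrier holds: the barrier in electronic energy above the separated molecules at ωB97M-V/def2-TZVP//B3LYP-D3(BJ)/def2-SVP in the gas phase for the hydroxymethyl member, 20.6 kcal/mol, is higher than that for the acetyl member, 18.6 kcal/mol. On the size of the gap, the blind forecast of 1.5 kcal/mol for the gap by which the acetyl member would lie below the other, both barriers taken in electronic energy above the separated molecules at ωB97M-V/def2-TZVP//B3LYP-D3(BJ)/def2-SVP in the gas phase, came out 0.5 kcal/mol too small, which counts as a hit. In the calculation, the barrier in electronic energy above the separated molecules at ωB97M-V/def2-TZVP//B3LYP-D3(BJ)/def2-SVP in the gas phase of the hydroxymethyl member lies 2.0 kcal/mol above that of the acetyl member.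

Now look at the transition state of each member, where the reacting atoms form a ring of five atoms. In the acetyl member the carbonyl oxygen lies on the same side of its bond to C3 as the double bond C1-C3, the s-cis shape. One note for what comes: the charges are IAO charges and the bond orders are of Wiberg's kind, in the IAO basis, at B3LYP-D3(BJ)/def2-SVP.

The group that was changed sits on C3. The bond to ask about next is N6-C3. N6-C3 at the transition state of the acetyl member, 2.27 Å, is longer than that bond at the transition state of the hydroxymethyl member, 2.18 Å. The other new bond is N8-C1, at the methylene end. N8-C1 at the transition state of the hydroxymethyl member, 2.17 Å, is longer than that bond at the transition state of the acetyl member, 2.08 Å. Each member can then be read on its own. N6-C3 at the transition state of the acetyl member, 2.27 Å, is longer than N8-C1, 2.08 Å. N8-C1 at the transition state of the hydroxymethyl member, 2.17 Å, and N6-C3, 2.18 Å, are about the same. As for the place on the path, the transition state is early in both members.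

Where does the step end? The reaction energy in electronic energy between the separate, relaxed molecules of the two sides at ωB97M-V/def2-TZVP//B3LYP-D3(BJ)/def2-SVP in the gas phase for the hydroxymethyl member, -37.1 kcal/mol, is lower than that for the acetyl member, -32.2 kcal/mol. Another pair of barriers belongs beside the first: the barrier in electronic energy above the separated molecules at B3LYP-D3(BJ)/def2-SVP in the gas phase for the acetyl member, 11.9 kcal/mol, and that for the hydroxymethyl member, 12.3 kcal/mol, are about the same.

Take the charges on the reacting atoms in turn, starting at the bond to the methylene end. The charge on C1 at the transition state of the acetyl member, -0.21 e, is more positive than that at the transition state of the hydroxymethyl member, -0.25 e, and the charge on N8 at the transition state of the acetyl member, -0.15 e, and that at the transition state of the hydroxymethyl member, -0.16 e, are about the same. At C3, the charge on C3 at the transition state of the hydroxymethyl member, 0.01 e, is more positive than that at the transition state of the acetyl member, -0.06 e. That leaves N6. The charge on N6 at the transition state of the hydroxymethyl member, -0.19 e, is more negative than that at the transition state of the acetyl member, -0.15 e.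

Does the charge on N6 go along with the barrier here?

In this pair the lower barrier in electronic energy above the separated molecules at ωB97M-V/def2-TZVP//B3LYP-D3(BJ)/def2-SVP in the gas phase goes with the less negative charge on N6 at the transition state.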